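As drawn, `C[C:2](Cl)=[C:3]=O.C1C[CH:4]=[CH:6]1>>C[C@:2]1(Cl)[C:3](=O)[C@@H:6]2CC[C@H:4]12` places a methyl group and a chlorine atom on C2, and C2 is doubly bonded to C3. C3 carries no further group beyond an oxygen atom, also held by a double bond, so C3 stands between two double bonds. The first reactant, `C[C:2](Cl)=[C:3]=O`, is therefore a ketene with both of its substituents on one end. The second reactant, `[CH:4]1=[CH:6]CC1`, is cyclobutene, a ring of four carbons of which two are methylene groups. Its double bond joins C4 and C6, and each of these two carbons bears one hydrogen and one methylene neighbour. No heteroatom stands on either of them. Exchanging the labels C4 and C6 leaves the connectivity of cyclobutene unchanged, so pairing C2 with C4 or with C6 gives one constitution. No atom bears a formal charge in any of the three structures as drawn.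

The product holds every atom of the two reactants. It consists of two rings of four atoms each, a cyclobutanone and a cyclobutane, which share one carbon-carbon bond. Going round the ketone ring one meets C2, C3, C6 and C4 in turn. Two bonds form in this step, C2-C4 and C3-C6. C2 ends as a ring carbon bearing the methyl group and the chlorine atom, C3 as the carbonyl carbon with its carbon-oxygen double bond still in place, and C4 and C6 as the two ring-fusion carbons, each with its hydrogen. C2, C4 and C6 are stereocentres in the product as drawn, and the drawing fixes the configuration at each. One saddle point separates the two reactants, held in a complex, from this product.

Energies are electronic, at B3LYP-D3(BJ)/def2-SVP; the barrier is counted from the complex of the two partners; each number in a solvent rests on single points at the gas-phase geometries and is set against the gas phase; 0.5 kcal/mol or less counts as about the same. The calculation finds a barrier of 11.9 kcal/mol in the gas phase. In acetonitrile the conductor-like model lowers the barrier by 3.0 kcal/mol and SMD lowers it by 2.8 kcal/mol. In toluene the conductor-like model lowers the barrier by 1.6 kcal/mol and SMD lowers it by 1.4 kcal/mol. In the conductor-like model the barrier comes out 1.4 kcal/mol lower in acetonitrile than in toluene. Charges are IAO charges. The labelled atoms are C2 and C3 of the ketene and C4 and C6 of cyclobutene, and at them C2-C4 forms, C3-C6 forms, C2-C3 drops to a single bond and C6-C4 drops to a single bond. At the transition state the labelled atoms bear 0.36 e less charge, signs aside, than at the reactant end of the path. Of every 100 steps computed alike whose labelled atoms bear over 0.10 e less charge, signs aside, at the transition state, acetonitrile in the conductor-like model lowers the barrier in 31, leaves it about the same in 36 and raises it in 33: this step is one of the 31 with the lower barrier; in SMD acetonitrile lowers this step's barrier.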